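Student: Given `CC[C:4]#[N+:6][CH2-:3].CN(C)[C:1]#[N:2]>>CC[C:4]1=[N:6][CH2:3][N:2]=[C:1]1N(C)C`, which bonds have to be made and broken to get from these two molecules to the ring?

Tutor: Good question, and the drawing alone answers it. Two new bonds form, C4-C1 and C3-N2, and no bond is drawn as breaking. Now see what each molecule brings. In `CC[C:4]#[N+:6][CH2-:3]`, C4 carries the ethyl group and is joined to N6 by a triple bond; N6 bears the formal positive charge, and C3, the methylene end, bears the formal negative charge. In `CN(C)[C:1]#[N:2]`, C1 carries the dimethylamino group and is joined to N2 by a triple bond. So C4 of one molecule meets C1 of the other, and C3 meets N2.

Then read the right-hand side, `CC[C:4]1=[N:6][CH2:3][N:2]=[C:1]1N(C)C`. Going round from C4, the atoms run N6, C3, N2, C1 and back to C4. That makes a ring of five atoms. N6 stays bonded to both C4 and C3 on both sides of the drawing, and C3 keeps its two hydrogens. The bonds C1-N2 and C4-N6 are each drawn as a triple bond on the left and as a double bond on the right. The formal charges on N6 and C3 are gone in the drawn ring.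

The step drawn here, read from left to right, is a 1,3-dipolar cycloaddition of a nitrile ylide to a nitrile.

Now we can walk the path from the reactant end to the product end, and two conventions come with the walk. By bond order is meant the Wiberg bond order in the IAO basis. What follows is electronic energy at B3LYP-D3(BJ)/def2-SVP in the gas phase wherever nothing else is named, with each barrier counted from the complex of the two partners.

Keep your eye on two pairs of atoms, C4 with C1 and C3 with N2. 3% into the stretch of the path in which the bonds change, the electronic energy at B3LYP-D3(BJ)/def2-SVP in the gas phase stands at 9.6 kcal/mol above the complex of the two partners; C4-C1 is 2.72 Å long (bond order 0.07), C3-N2 is 2.71 Å long (0.05).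

Where does the transition state lie? The transition state comes at 34% of the stretch of the path in which the bonds change.

How high does it stand? The climb comes out as a barrier of 13.8 kcal/mol in electronic energy above the complex of the two partners at B3LYP-D3(BJ)/def2-SVP in the gas phase. Beside it stands a barrier of 13.3 kcal/mol in electronic energy above the complex of the two partners at ωB97M-V/def2-TZVP//B3LYP-D3(BJ)/def2-SVP in the gas phase.

How far have the two forming bonds come at that saddle point? The two forming bonds have made 22% of their change in bond order at the transition state, on average: by that measure (under 40% early, over 60% late) it is early; where it lies on the way, in per cent of the stretch, is another measure. Along the path the bonds change in one stage.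

Now return to the same two pairs of atoms, C4 with C1 and C3 with N2. 98% into the stretch of the path in which the bonds change, the electronic energy at B3LYP-D3(BJ)/def2-SVP in the gas phase stands at 46.8 kcal/mol below the complex of the two partners; C4-C1 is 1.68 Å long (bond order 0.91), C3-N2 is 1.45 Å long (1.02).

The point at 98% of that stretch is not the path's end: its energy stands 14.1 kcal/mol above the minimum at the product end of the path. The calculation gives a -60.9 kcal/mol reaction energy in electronic energy between the minima at the two ends of the path at B3LYP-D3(BJ)/def2-SVP in the gas phase.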